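Seeing `c12c(c(nc[n:5]2)N)[nH]c([C@H]2[C@@H]([C@H](O)[C@H](N2)CO)O)c1.[Br:1][CH2:8]c1ccc(F)cc1>>C(O)[C@H]1N[C@@H](c2cc3c([nH]2)c(N)nc[n+:5]3[CH2:8]c2ccc(F)cc2)[C@@H]([C@@H]1O)O.[Br-:1]`, the forecaster thought that two neutral partners would become an ion pair. It pictured the ring nitrogen attacking the benzylic carbon from the back while bromide left.

What happens here is an SN2 attack on an alkyl halide by a pyridine-type nitrogen.

Which atoms take part? N5 is a nitrogen of the six-membered ring of the fused heteroarene, and C8 is the methylene carbon of the fluorobenzyl bromide, bonded to Br1. N5-C8 forms and C8-Br1 breaks. In the product N5 bears a formal positive charge and Br1 is bromide.

How high should the climb be? The forecaster reasoned that a growing separation of charge, with nothing around to shelter it, should cost energy. It argued that the amino group and the fused pyrrole ring would push density onto N5. The forecaster thought that the aryl ring would activate C8 by conjugating with that carbon in the transition state. Contacts between the departing bromide and the hydroxyl groups might help, but the forecaster judged that only part of that gain would remain.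

What should the two bonds look like at the saddle point? The forecaster expected C8-Br1 to be strongly stretched. It reasoned that a benzylic transition state would be looser than a methyl one, which would make N5-C8 slightly longer.

What, then, is the height of the climb? The geometries and energies were obtained with OrbMol v2 (a neural network potential). For the energies, the zero is the complex of both partners, in gas-phase free energy (1 atm, 298 K, low modes after Grimme), where nothing else is named. The calculation shows a barrier of 29.3 kcal/mol. The blind guess of 21.0 kcal/mol for the barrier turned out 8.3 kcal/mol too low. The path was traced from a single initial conformer.

How are the three reacting atoms arranged at the saddle point? The computed structure shows N5-C8-Br1 at 158° in the transition structure.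

How much of each bond is present there, and where has the charge gone? For both questions, charges and Wiberg bond orders are from GFN2-xTB. The computed structure carries N5-C8 with a bond order of 0.35 in the transition state and C8-Br1 with a bond order of 0.44. The substrate has given up charge at the saddle point, and the fluorobenzyl bromide has taken up charge at the saddle point.

How long is the breaking bond? The reactant has C8-Br1 measuring 1.98 Å at the start of the path. The saddle point has C8-Br1 of length 2.57 Å at the saddle. The forecast of 2.50 Å for C8-Br1 was 0.07 Å too short.

And the new bond? The product has N5-C8 measuring 1.48 Å at the product end. The saddle point has N5-C8 of length 1.96 Å at the transition state. The forecast of 2.08 Å for N5-C8 was 0.12 Å too long. The potential was built to copy ωB97M-V in def2-TZVPD.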